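Ethyl on one partner, isopropyl on the other, and each group sits on the ketene carbon at the far end from the oxygen. In ethylketene, `CC[CH:7]=[C:2]=O`, C7 carries the ethyl group and one hydrogen, and its neighbour C2 is the central ketene carbon, which holds the oxygen and no carbon group. In isopropylketene, `CC(C)[CH:6]=[C:5]=O`, C6 carries the isopropyl group and one hydrogen, and its neighbour C5 is the central carbon, again with the oxygen and no carbon group. Each molecule is drawn with two cumulated double bonds, one carbon-carbon and one carbon-oxygen.

The whole change as drawn: `CC[CH:7]=[C:2]=O.CC(C)[CH:6]=[C:5]=O>>CC[C@H:7]1[C:2](=O)[C@H:6](C(C)C)[C:5]1=O`. Two bonds form between the molecules, and they run crosswise. C7-C5 forms, joining the ethyl-bearing carbon to the central carbon of the isopropyl partner. C2-C6 forms, joining the central carbon of the ethyl partner to the isopropyl-bearing carbon. In the same step C7-C2 drops to a single bond, and C6-C5 drops to a single bond. Neither molecule loses an atom, and both oxygens stay on their carbons as carbonyl oxygens.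

The product, `CC[C@H:7]1[C:2](=O)[C@H:6](C(C)C)[C:5]1=O`, is a four-membered ring of carbon atoms carrying two ketone groups. Going round the ring with labels: C7, C2, C6, C5, and back to C7. The ketone carbons C2 and C5 stand opposite each other, and so do C7 and C6. The ethyl group stays on C7 and the isopropyl group stays on C6, each of these carbons keeping its one hydrogen. C7 starts with three neighbours and ends with four: the ethyl carbon, the hydrogen, C2 and C5. C6 likewise ends with the isopropyl carbon, the hydrogen, C2 and C5. Both are drawn as stereocentres in the product.

40 reactions that we have computed ourselves make up a card of this reaction's class: each, as drawn, a [2+2] cycloaddition of two ketenes to a cyclobutane-1,3-dione, each with a path that joins its two ends; all of them pair two ketenes with at most one group each. A barrier counts from the separated molecules; all energies are electronic, at ωB97M-V/def2-TZVP//B3LYP-D3(BJ)/def2-SVP in the gas phase. On the card the middle eight tenths of the barriers run from 8.6 kcal/mol to 20.6 kcal/mol, around a median of 16.1 kcal/mol. The card's test on itself: each member is left out in turn and given the median of the others; the mean absolute error is 4.3 kcal/mol, and 25% of the estimates lie within two kcal/mol. The card's estimate for this reaction, made without it, comes to 15.8 kcal/mol. Calculated, the barrier is 17.8 kcal/mol. Against the card's middle eight tenths this barrier lies inside the span. The estimate came out 2.0 kcal/mol too low, a miss smaller than the card's mean error of 4.3 kcal/mol. At the saddle point, C7-C5: between 1.70 Å and 1.91 Å in eight of ten of the card's reactions, 1.76 Å by the card's estimate, 1.71 Å in the calculation; C2-C6: between 2.57 Å and 2.84 Å in eight of ten of the card's reactions, 2.71 Å by the card's estimate, 2.69 Å in the calculation. By how far its bonds have changed, this is a central transition state.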